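`[H]/N=C(/C/[C:6](=[N:4]/[H])[CH2:5][CH3:9])NC`

Let us start with the ring of six reacting atoms at the saddle point: N4, C6, C5, C9, H9 and H4. We write the step out in full, so that everybody can trace that ring: `[H]/N=C(/C/[C:6](=[N:4]/[H])[CH2:5][CH3:9])NC>>[H]/N=C(/C[C:6]#[N:4])NC.[CH2:9]=[CH2:5].[H][H]`.

Now we read the two sides. On the reacting side, H4 sits on N4, and C6 carries the ethyl group, with C5 as its methylene carbon and C9 as its terminal carbon, which bears H9. One molecule goes in and three come out: the cyano compound, ethene and molecular hydrogen. We can list the changes straight from the drawing. H4-H9 forms. C9-H9, C5-C6 and N4-H4 break. C5-C9 rises to a double bond. C6-N4 is drawn double in the reactant and triple in the product.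

The saddle point and the minima on both sides are optimised at B3LYP-D3(BJ)/def2-SVP, and every other level here is a single point on those structures. So we have three questions for the board. How high is the barrier at the level of the optimisation? What does each other level give for this same saddle point? And how far does each of those numbers stand from the first one?

The level is B3LYP-D3(BJ)/def2-SVP in the gas phase and the energies are given in electronic energy, unless something else is named; a barrier is counted from the minimum at the reactant end of the path.

For this step the calculation finds a barrier in electronic energy above the minimum at the reactant end of the path at B3LYP-D3(BJ)/def2-SVP in the gas phase that comes to 83.2 kcal/mol. Between the ends of the path it has a reaction energy in electronic energy between the minima at the two ends of the path at B3LYP-D3(BJ)/def2-SVP in the gas phase that comes to 49.9 kcal/mol.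

Next we write down a barrier in electronic energy above the minimum at the reactant end of the path at B3LYP/def2-SVP//B3LYP-D3(BJ)/def2-SVP in the gas phase that comes to 84.3 kcal/mol. Beside it goes a reaction energy in electronic energy between the minima at the two ends of the path at B3LYP/def2-SVP//B3LYP-D3(BJ)/def2-SVP in the gas phase that comes to 47.2 kcal/mol.

Two more single points remain. What do they give?

We begin this pair with a barrier in electronic energy above the minimum at the reactant end of the path at M06-2X/def2-TZVP//B3LYP-D3(BJ)/def2-SVP in the gas phase that comes to 87.4 kcal/mol. The same structures yield a reaction energy in electronic energy between the minima at the two ends of the path at M06-2X/def2-TZVP//B3LYP-D3(BJ)/def2-SVP in the gas phase that comes to 46.4 kcal/mol. In electronic energy in the gas phase, the change from B3LYP-D3(BJ)/def2-SVP to M06-2X/def2-TZVP//B3LYP-D3(BJ)/def2-SVP raises the barrier, counted from the minimum at the reactant end of the path, by 4.1 kcal/mol.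

The remaining level gives a barrier in electronic energy above the minimum at the reactant end of the path at ωB97M-V/def2-TZVP//B3LYP-D3(BJ)/def2-SVP in the gas phase that comes to 89.4 kcal/mol. For the two ends we note a reaction energy in electronic energy between the minima at the two ends of the path at ωB97M-V/def2-TZVP//B3LYP-D3(BJ)/def2-SVP in the gas phase that comes to 47.6 kcal/mol. In electronic energy in the gas phase, the change from B3LYP-D3(BJ)/def2-SVP to ωB97M-V/def2-TZVP//B3LYP-D3(BJ)/def2-SVP raises the barrier, counted from the minimum at the reactant end of the path, by 6.1 kcal/mol.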